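`CC(=O)N[c:2]1o[cH:1][cH:5][cH:9]1.NC(=O)[CH:4]=[CH2:7]`

Student: How high is the barrier when the furan adds to acrylamide, and how does the number depend on the level that is named with it?

Tutor: Start with the bonds. C2-C4 forms and C1-C7 forms; these are the two new bonds. Inside the furan, C2-C9 drops to a single bond and C5-C1 drops to a single bond, while C9-C5 rises to a double bond. In the alkene, C4-C7 drops to a single bond. The diene is `CC(=O)N[c:2]1[cH:9][cH:5][cH:1]o1`, whose C2 carries the acetamido group, and its partner is `[CH2:7]=[CH:4]C(N)=O`, whose C4 carries the carboxamide group. The whole step is `CC(=O)N[c:2]1o[cH:1][cH:5][cH:9]1.NC(=O)[CH:4]=[CH2:7]>>CC(=O)N[C@:2]12O[C@H:1]([CH:5]=[CH:9]1)[CH2:7][C@H:4]2C(N)=O`. C2 and C1 both flank the ring oxygen, so in the product `CC(=O)N[C@]12C=C[C@H](C[C@H]1C(N)=O)O2` that oxygen bridges the new carbon ring. At the saddle point the reacting atoms form a ring of six atoms, and the approach is exo.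

The saddle point and the minima on both sides were optimised at B3LYP-D3(BJ)/def2-SVP; every other level is a single point on those geometries. What is the climb at the geometry's own level? What do the other two levels make of the same structures? One convention comes before any energy: unless something else is named, an energy here is an electronic energy at B3LYP-D3(BJ)/def2-SVP in the gas phase, and a barrier is counted from the separated molecules.

For the geometry's own level the calculation finds a 7.0 kcal/mol barrier in electronic energy above the separated molecules at B3LYP-D3(BJ)/def2-SVP in the gas phase. The second level of the set yields a 17.9 kcal/mol barrier in electronic energy above the separated molecules at B3LYP/def2-SVP//B3LYP-D3(BJ)/def2-SVP in the gas phase. With the third level comes a 14.0 kcal/mol barrier in electronic energy above the separated molecules at ωB97X-D/def2-TZVP//B3LYP-D3(BJ)/def2-SVP in the gas phase.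

Now the reaction energies, in the same order of levels. The product side stands at a reaction energy of -15.2 kcal/mol in electronic energy between the separate, relaxed molecules of the two sides at B3LYP-D3(BJ)/def2-SVP in the gas phase. Next comes a reaction energy of -4.7 kcal/mol in electronic energy between the separate, relaxed molecules of the two sides at B3LYP/def2-SVP//B3LYP-D3(BJ)/def2-SVP in the gas phase. The third entry is a reaction energy of -16.2 kcal/mol in electronic energy between the separate, relaxed molecules of the two sides at ωB97X-D/def2-TZVP//B3LYP-D3(BJ)/def2-SVP in the gas phase.

Last, the shifts of the barrier against the geometry's own level. Set against B3LYP-D3(BJ)/def2-SVP, B3LYP/def2-SVP//B3LYP-D3(BJ)/def2-SVP raises the barrier, counted from the separated molecules, by 10.9 kcal/mol, both in electronic energy in the gas phase. Set against B3LYP-D3(BJ)/def2-SVP, ωB97X-D/def2-TZVP//B3LYP-D3(BJ)/def2-SVP raises the barrier, counted from the separated molecules, by 7.0 kcal/mol, both in electronic energy in the gas phase.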